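Which bonds have to be broken and made in `CC(C)(C)C[C@:9]1([O:7]C)[N:6]=[N:3]1>>CC(C)(C)C[C:9][O:7]C.[N:6]#[N:3]`? C9-N6 and C9-N3 break, and no new bond joins two atoms that were apart in the reactant. N6-N3 and O7-C9 are connections present on both sides of the arrow.

As drawn, from left to right, this step is a loss of dinitrogen from a diazirine to a carbene.

What is the starting molecule? In `CC(C)(C)C[C@:9]1([O:7]C)[N:6]=[N:3]1`, C9, N3 and N6 make up a three-membered ring, and a double bond joins the two nitrogens. N3 and N6 carry nothing beyond the ring. C9 is the one carbon of the ring and has four single bonds: one to each nitrogen, one to O7 and one to a methylene carbon. The molecule carries no formal charge.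

What sits at C9 beyond the ring? There are two different groups. O7 belongs to a methoxy group, its second bond going to a methyl carbon. The methylene carbon links C9 to a tert-butyl group, whose central carbon bears three methyl groups. The methoxy methyl group, the methylene carbon and the tert-butyl group are drawn the same on both sides of the arrow, and O7-C9 is drawn as a single bond on both sides.

What is new on the right? The ring has gone and two separate molecules stand in its place. In `[N:6]#[N:3]`, N6-N3 rises to a triple bond, and each nitrogen bears its partner alone. In `CC(C)(C)C[C:9][O:7]C`, the carbene centre C9 bears two substituents, O7 and the methylene carbon.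

On geometries from B3LYP-D3(BJ)/def2-SVP throughout: electronic energies in the gas phase, with barriers from the reactant at its lowest located minimum.

This step's barrier is 27.7 kcal/mol at B3LYP-D3(BJ)/def2-SVP and 23.4 kcal/mol at B3LYP-D3(BJ)/def2-TZVP: it moves by -4.3 kcal/mol. For that change the class's median is -4.4 kcal/mol over 56 steps computed alike; eight of ten lie between -5.3 kcal/mol and -3.3 kcal/mol; this step lies inside that span. The barrier at B3LYP-D3(BJ)/def2-SVP with the class's median added came within 1.1 kcal/mol of the barrier at B3LYP-D3(BJ)/def2-TZVP in eight of ten or more of these steps: allow for as much on a next step of the class. On this step itself 27.7 kcal/mol with the median added gives 23.3 kcal/mol, 0.1 kcal/mol from the 23.4 kcal/mol at B3LYP-D3(BJ)/def2-TZVP: within that allowance; without the median added the miss is 4.3 kcal/mol; this step is one of the 56 steps counted.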